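`C[C@@H:1]1[C:5](=O)[O:3][CH2:4]1`

Let us start with what both reactions share. Each starts from a four-membered ring in which C1 is bonded to the carbonyl carbon C5, C5 to the ring oxygen O3, O3 to the methylene carbon C4, and C4 back to C1. In both, C1-C5 breaks and C4-O3 breaks, C1-C4 rises to a double bond, O3-C5 rises to a double bond, and carbon dioxide leaves an alkene. The reacting atoms form a ring of four atoms at the saddle point. We draw the methyl case in full: `C[C@@H:1]1[C:5](=O)[O:3][CH2:4]1>>C[CH:1]=[CH2:4].O=[C:5]=[O:3]`.

Now the one change. In `C[C@H:1]1[CH2:4][O:3][C:5]1=O` a methyl group stands on C1, and in `O=[C:5]1[O:3][CH2:4][C@@H:1]1O` a hydroxy group stands there. C1 is an atom that gives up a bond, the one to C5. What does this swap do to the barrier? Which of the two breaking bonds feels it at the transition state? Where does each step end?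

For the energies we fix our convention: barriers are counted from the minimum at the reactant end of the path; unless something else is named they are given in electronic energy, in the gas phase, at ωB97M-V/def2-TZVP//B3LYP-D3(BJ)/def2-SVP. The computed result is that going from the methyl member to the hydroxy member lowers the barrier in electronic energy above the minimum at the reactant end of the path at ωB97M-V/def2-TZVP//B3LYP-D3(BJ)/def2-SVP in the gas phase by 2.1 kcal/mol, from 44.6 kcal/mol to 42.5 kcal/mol.

Next we look at each saddle point. A word on our yardstick: bond orders are Wiberg bond orders in the IAO basis, at B3LYP-D3(BJ)/def2-SVP. The varied group stands on C1. The bond we ask about at once is C1-C5. In the optimised structures, C1-C5 at the transition state of the hydroxy member, 1.75 Å, is shorter than that bond at the transition state of the methyl member, 1.82 Å. Then we turn to the bond across the ring, and here the two members are about the same in the C4-O3 distance and the mean share of their change in bond order that the two breaking bonds have made, all at the transition state.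

Which bond has come further within each member? For the methyl compound, at the transition state of the methyl member, C4-O3 is further along than C1-C5. For the hydroxy compound, at the transition state of the hydroxy member, C1-C5 is less advanced than C4-O3. How evenly do the four bonds change? On that score, the synchronicity at the transition state of the hydroxy member, 0.68, is smaller than that at the transition state of the methyl member, 0.77. As for the place along the path, the transition state is central in both members.

We also ask where each step ends, at propene or at the enol, each beside carbon dioxide. The calculation finds that the reaction energy in electronic energy between the minima at the two ends of the path at ωB97M-V/def2-TZVP//B3LYP-D3(BJ)/def2-SVP in the gas phase for the hydroxy member, -18.9 kcal/mol, is lower than that for the methyl member, -12.5 kcal/mol.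

Back to the whiteboard, and to the bond at the substituted carbon. Which C1-C5 distance at the transition state goes with which barrier?

In this pair the lower barrier in electronic energy above the minimum at the reactant end of the path at ωB97M-V/def2-TZVP//B3LYP-D3(BJ)/def2-SVP in the gas phase goes with the shorter C1-C5 distance at the transition state.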